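Question: in the reaction `COC(=O)[C:8]#[N+:9][S-:5].COC[C:7]1=[CH:2]CCC1>>COC[C@@:7]12CCC[C@@H:2]1[C:8](C(=O)OC)=[N:9][S:5]2`, which bonds change at the reacting atoms, and how high is the barrier of this step?

Two bonds have to be made: C8-C2 and S5-C7. No bond breaks outright, but two multiple bonds give up order: C8-N9 drops from a triple to a double bond, and C2-C7 drops to a single bond.

One partner, `COC(=O)[C:8]#[N+:9][S-:5]`, is a chain of three atoms, C8, N9 and S5. C8 carries the methyl ester group and is triply bonded to N9, N9 bears a formal positive charge, and the terminal S5 bears a formal negative charge. The other partner, `COC[C:7]1=[CH:2]CCC1`, is a cyclopentene. Its five-membered carbon ring holds the double bond between C7 and C2, C7 carries the methoxymethyl group, C2 carries one hydrogen, and the other three ring atoms are methylene groups.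

The two ends of the chain add across the two ends of that double bond. As drawn, C8 joins C2, the carbon with the hydrogen, and S5 joins C7, the carbon with the methoxymethyl group. A new ring closes through S5, N9, C8, C2 and C7.

In the product `COC[C@@:7]12CCC[C@@H:2]1[C:8](C(=O)OC)=[N:9][S:5]2`, two five-membered rings share the C2-C7 bond: the carbon ring of the cyclopentene and the new ring with its sulfur and nitrogen. C7 is now bonded to S5, C2, a ring methylene and the methylene of the side chain, and C2 keeps its hydrogen. C8 keeps the ester group and is doubly bonded to N9, which is bonded to S5. The product bears no formal charges, and C7 and C2 are drawn as stereocentres.

Energies are electronic, at B3LYP-D3(BJ)/def2-SVP; the barrier is counted from the complex of the two partners; each number in a solvent rests on single points at the gas-phase geometries and is set against the gas phase; 0.5 kcal/mol or less counts as about the same. For the step as drawn, the calculation gives a barrier of 8.1 kcal/mol in the gas phase. The conductor-like model raises the barrier by 0.1 kcal/mol in acetonitrile and raises it by 0.1 kcal/mol in toluene: both count as about the same as in the gas phase. SMD raises the barrier by 0.4 kcal/mol in acetonitrile and raises it by 0.6 kcal/mol in toluene: the first counts as about the same as in the gas phase. Which of the two continuum models is used, the conductor-like one or SMD, moves the barrier by no more than 0.5 kcal/mol for either solvent. By charge is meant the IAO charge. The labelled atoms are C8, N9 and S5 of the chain and C7 and C2 of the cyclopentene ring, where C8-C2 and S5-C7 form, C8-N9 drops to a double bond and C2-C7 drops to a single bond. At the transition state the labelled atoms bear about as much charge, signs aside, as at the reactant end of the path. Of every 100 steps computed alike whose labelled atoms bear about as much charge, signs aside, at the transition state, acetonitrile in the conductor-like model lowers the barrier in 46, leaves it about the same in 36 and raises it in 18: this step is one of the 36 with about the same barrier; in SMD acetonitrile leaves this step's barrier about the same.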